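At the reactant end of the path stand two molecules, and the step as a whole is drawn as `C[N:9]=[C:6]=Nc1cccc(Cl)c1.[O:5]=[CH:8][OH:4]>>C[NH:9]/[C:6](=N/c1cccc(Cl)c1)[O:5][CH:8]=[O:4]`. The step drawn here, read from left to right, is an addition of a carboxylic acid to a carbodiimide over a ring of six, giving the O-acylisourea.

Take the partners one at a time. In `C[N:9]=[C:6]=Nc1cccc(Cl)c1` the carbon C6 carries two double bonds, one to N9, which bears the methyl group, and one to the nitrogen that bears the ring with its chlorine. Neither nitrogen has a hydrogen, and C6 has none either. In `[O:5]=[CH:8][OH:4]` the carbon C8 holds one hydrogen, a double bond to O5 and a single bond to O4, and O4 carries H4.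

Now compare the two sides of the drawing. H4 leaves O4 for N9, and O5 becomes joined to C6. Two bonds form, N9-H4 and C6-O5, and one breaks, O4-H4. C8-O4 rises to a double bond, while O5-C8 and N9-C6 each drops to a single bond. In the product O4 is the doubly bonded oxygen on C8, and O5 is the oxygen between C8 and C6. C6 thus has three neighbours there: N9, O5 and the nitrogen on the ring side. N9 keeps its methyl group and has gained H4.

Energies are given in electronic energy at B3LYP-D3(BJ)/def2-SVP in the gas phase and a barrier is counted from the complex of the two partners, unless something else is named. By bond order is meant the Wiberg bond order in the IAO basis, by charge the IAO charge. The bonds to watch are N9-H4, C6-O5 and O4-H4. For these three, the point at 3% of the stretch of the path in which the bonds change has an electronic energy at B3LYP-D3(BJ)/def2-SVP in the gas phase of 4.8 kcal/mol above the complex of the two partners, with 1.65 Å for N9-H4 (bond order 0.17), 2.54 Å for C6-O5 (0.03), 1.01 Å for O4-H4 (0.68).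

Where does the transition state lie? The transition state comes at 41% of the stretch of the path in which the bonds change. H4 and O5 are the atoms to look at there: the point at 41% of the stretch of the path in which the bonds change has an electronic energy at B3LYP-D3(BJ)/def2-SVP in the gas phase of 15.1 kcal/mol above the complex of the two partners, with 1.18 Å for N9-H4 (bond order 0.54), 2.13 Å for C6-O5 (0.21), 1.33 Å for O4-H4 (0.33).

How high is the barrier? The calculation finds a barrier of 15.1 kcal/mol at B3LYP-D3(BJ)/def2-SVP in the gas phase, in electronic energy, above the complex of the two partners. A second calculation on the same structures gives a barrier of 17.6 kcal/mol at ωB97M-V/def2-TZVP//B3LYP-D3(BJ)/def2-SVP in the gas phase, in electronic energy, above the complex of the two partners.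

Is this saddle point early, central or late in terms of bond change? At the transition state the three forming and breaking bonds stand, on average, at 47% of their change in bond order; under 40% counts as early and over 60% as late, so it is central; the per cent of the stretch measures something else, the place on the way.

Do the two bonds at H4 and the bond C6-O5 change together, or one after the other? Along the path O4-H4 and N9-H4 change together, and along the path N9-H4 changes before C6-O5. Put in terms of the stretch, N9-H4 reaches half of its change at 39% of the stretch of the path in which the bonds change, O4-H4 reaches half of its change at 39% of that stretch, and C6-O5 reaches half of its change at 62% of that stretch. The path has a single stage.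

The path goes on beyond the point at 41% of the stretch of the path in which the bonds change: the energy there is still 22.1 kcal/mol above the minimum at the product end of the path. The step comes out with a -7.0 kcal/mol reaction energy at B3LYP-D3(BJ)/def2-SVP in the gas phase, in electronic energy, between the minima at the two ends of the path.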